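`CCC(=O)[CH2:7][c:1]1[n:6][o:5][c:9](=O)[o:2]1>>CCC(=O)[CH2:7][N:6]=[C:1]=[O:2].O=[C:9]=[O:5]`

`CCC[CH2:7][c:1]1[n:6][o:5][c:9](=O)[o:2]1>>CCC[CH2:7][N:6]=[C:1]=[O:2].O=[C:9]=[O:5]`

As drawn, from left to right, either reaction is a loss of carbon dioxide from a dioxazolone to an isocyanate (the Lossen type).

Same in the propanoyl member and the propyl member: a five-membered dioxazolone ring running C1, N6, O5, C9, O2 and back to C1, with a carbonyl oxygen on C9 and a methylene carbon, C7, on C1. The bond changes are shared as well. One bond forms, C7-N6, and three break: C7-C1, N6-O5 and C9-O2. Note to self: C7 swaps its partner from C1 to N6, and the ring opens at two places. C1-O2 rises to a double bond, and so does O5-C9. The one thing that differs is the group on C7. The propanoyl member has a propanoyl group there, with its carbonyl carbon bonded straight to C7; the propyl member has a propyl chain of three saturated carbons. Either group stands directly on C7, an atom with one bond forming and one breaking. Products: the propanoyl member gives `CCC(=O)[CH2:7][N:6]=[C:1]=[O:2]`, the propyl member gives `CCC[CH2:7][N:6]=[C:1]=[O:2]`, each an isocyanate with the chain C7, N6, C1, O2, and both give carbon dioxide, `O=[C:9]=[O:5]`, made of C9, O5 and the carbonyl oxygen of the ring.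

The kind of energy and the level stay the same throughout: electronic energy, at B3LYP-D3(BJ)/def2-SVP; either member's barrier starts from the reactant at its lowest located minimum; gaps of 1.0 kcal/mol or less are left uncalled; both media are asked on one set of geometries, optimised in the gas phase.

For the propanoyl member the barrier in the gas phase is 37.8 kcal/mol, for the propyl member it is 38.3 kcal/mol, a gap of 0.5 kcal/mol: too close to call.

The propanoyl member comes to a barrier of 40.4 kcal/mol in a conductor-like polarizable continuum model of acetonitrile, the propyl member to one of 39.3 kcal/mol; the gap is 1.1 kcal/mol, and the lower barrier is the propyl member's.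

Between the gas phase and the conductor-like model of acetonitrile the two barriers move by +2.6 kcal/mol (the propanoyl member) and +1.0 kcal/mol (the propyl member); with its sign, as the propyl member's barrier less the propanoyl member's, the gap reads +0.5 kcal/mol and then -1.1 kcal/mol: a move of 1.6 kcal/mol.

Across 269 counted pairs of 190 reactions in this class, a barrier's move has a median size of 0.7 kcal/mol, a gap's move one of 0.4 kcal/mol, and eight of ten gaps move by no more than 0.9 kcal/mol; the order that is called in the gas phase, in 63 pairs, stands in the conductor-like model of acetonitrile in 51, is turned round in none and is too close to call in 12; the count holds this pair too.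

Should a further pair of this class come up, the gap in the conductor-like model of acetonitrile is usually found within 0.9 kcal/mol of the gap in the gas phase; a single barrier moves further, though by less than twice as much: 0.7 kcal/mol in the median against 0.4 kcal/mol; these numbers leave aside how near the continuum model comes to the truth.

This pair's gap moves by 1.6 kcal/mol, beyond the 0.9 kcal/mol that eight of ten keep; in the gas phase the two are too close to call; in the conductor-like model of acetonitrile the propyl member has the lower barrier.

How often such an estimate holds was counted on some computed cases of the class; for further cases it may hold less often.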